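`O=c1o[cH:3][c:4](-c2ccccc2)[cH:8][cH:9]1.Br[C:5]#[CH:6]>>O=C1O[C@H:3]2[C:4](c3ccccc3)=[CH:8][C@@H:9]1[CH:6]=[C:5]2Br`

`O=c1o[cH:3][c:4](-c2ccccc2)[cH:8][cH:9]1.[CH:6]#[CH:5]>>O=C1O[C@H:3]2[C:4](c3ccccc3)=[CH:8][C@@H:9]1[CH:6]=[CH:5]2`

Read from left to right, both reactions drawn here are of one class: each is a Diels-Alder reaction of a 2-pyrone with an alkyne.

Both members start from one and the same molecule, a pyrone with a phenyl group on C4. Its ring is six-membered and holds one oxygen atom and a carbonyl carbon. The ring oxygen is bonded to C3, the carbonyl carbon to C9, and C3, C4, C8 and C9 make up the diene. In both members the partner is an alkyne whose carbons are C5 and C6. In both, two bonds form, C9-C6 and C3-C5, and as drawn no bond breaks. C8-C4 rises to a double bond, while C4-C3 and C9-C8 each drop to a single bond. C6-C5, a triple bond in the alkyne, is a double bond in the product. The one group that differs stands on C5: in the bromo member the alkyne is bromoacetylene, with a bromine atom on C5, and in the hydrogen member it is acetylene, with a hydrogen atom there. C5 is a reacting atom, one end of the new C3-C5 bond, and the changed group sits directly on it. Each product is a bicyclic lactone in which C3 and C9 are the bridgeheads. Three two-atom bridges join them: the ring oxygen with the carbonyl carbon, C4 with C8, and C5 with C6. The phenyl group stays on C4. In the bromo member's product the bromine stands on C5, the alkene carbon bonded to C3; in the hydrogen member's product that carbon carries a hydrogen atom.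

The energies in both media rest on the geometries optimised in the gas phase; all barriers here are electronic energies from one level, B3LYP-D3(BJ)/def2-SVP; no lower barrier is named where the two lie within 1.0 kcal/mol; for either member a barrier is the height above the separated molecules.

The bromo member's barrier stands at 16.6 kcal/mol and the hydrogen member's at 17.6 kcal/mol in the gas phase, a gap of 1.0 kcal/mol: too close to call.

In a conductor-like polarizable continuum model of acetonitrile the calculation gives 17.2 kcal/mol for the bromo member and 18.4 kcal/mol for the hydrogen member: the two lie 1.2 kcal/mol apart, and the bromo member has the lower barrier.

With the change of medium the bromo member's barrier moves by +0.6 kcal/mol and the hydrogen member's by +0.8 kcal/mol; taken as the hydrogen member's barrier less the bromo member's, the gap is +1.0 kcal/mol in the gas phase and +1.2 kcal/mol in the conductor-like model of acetonitrile, a move of 0.2 kcal/mol.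

Over 533 counted pairs, made of 315 reactions of this class, barriers move by 1.2 kcal/mol in the median, gaps by 0.5 kcal/mol, each taken without its sign; in eight of ten pairs the gap moves by 0.9 kcal/mol at most; 344 of the pairs have a gap that is called in the gas phase: in the conductor-like model of acetonitrile the order is kept in 308 of these, turned round in none and too close to call in 36; the count takes in this pair too.

Where a further pair of the class comes in, what the gap is in the gas phase serves as the estimate in the conductor-like model of acetonitrile, and eight of ten stay within 0.9 kcal/mol of that; against a gap's 0.5 kcal/mol, a barrier's own median move is 1.2 kcal/mol: twice as much or more; these numbers are on the change of medium alone, not on how true the continuum model is.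

This pair's own move of the gap, 0.2 kcal/mol, lies within the 0.9 kcal/mol that covers eight cases of ten; and an order that cannot be called in the gas phase is called in the conductor-like model of acetonitrile: the lower barrier is the bromo member's.

How often such an estimate holds was counted on some computed cases of the class; for further cases it may hold less often.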